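The forecaster had before it the reactant `N[C:8]1=[CH:2][C:7](=O)[CH2:1]1`, the product `C=C(N)C=C=O` and the list of bonds that change. It had no energy, no length and no bond order from any calculation.

What do the drawn structures say? The reactant is a ring of four carbon atoms: C1 is a methylene group, C7 bears the carbonyl oxygen, C2 carries one hydrogen, and C8 carries the amino group. With labels the step is `N[C:8]1=[CH:2][C:7](=O)[CH2:1]1>>N[C:8]([CH:2]=[C:7]=O)=[CH2:1]`. C1-C7 breaks, and with it the ring opens. C1-C8 rises to a double bond, C8-C2 drops to a single bond, and C7-C2 rises to a double bond. The product is an open chain that ends in a methylene group on one side and in a cumulated carbon-carbon-oxygen unit on the other.

How high should the climb be? The forecaster reasoned that the small ring and the neighbouring carbonyl group weaken the breaking bond, so that the opening should be easier than in a saturated ring. It thought that the amino group on C8 would feed electron density toward the carbonyl end as the bond parts, and that this should bring the barrier down somewhat.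

Where should the saddle point lie? The forecaster judged that the conjugated product would be well stabilised, so that the energy change of the step should be small. From this it inferred that the transition state should sit in the middle of the path. It expected the breaking bond to be stretched there to the extent usual for ring openings of this kind.

Now the energies; unless something else is named, an energy here is an electronic energy at ωB97M-V/def2-TZVP on geometries from B3LYP-D3(BJ)/def2-SVP in the gas phase, and a barrier is counted from the minimum at the reactant end of the path. For the ring opening the calculation finds a barrier of 25.6 kcal/mol in electronic energy above the minimum at the reactant end of the path at ωB97M-V/def2-TZVP//B3LYP-D3(BJ)/def2-SVP in the gas phase. Against this number, the blind forecast of 28.0 kcal/mol for the barrier in electronic energy above the minimum at the reactant end of the path at ωB97M-V/def2-TZVP//B3LYP-D3(BJ)/def2-SVP in the gas phase came out 2.4 kcal/mol too high.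

The other end of the path is reached with a reaction energy in electronic energy between the minima at the two ends of the path at ωB97M-V/def2-TZVP//B3LYP-D3(BJ)/def2-SVP in the gas phase that comes to 7.1 kcal/mol, and the path has a single stage.

How long is the breaking bond? The optimised geometries have C1-C7 at 1.58 Å at the reactant end of the path and C1-C7 at 2.17 Å at the transition state. The forecast of 2.10 Å for C1-C7 came out 0.07 Å too short, which counts as a hit.

How far have the bonds come at that point? A word on terms: bond orders are Wiberg bond orders in the IAO basis and charges are IAO charges, at B3LYP-D3(BJ)/def2-SVP. The saddle point, where the reacting atoms form a ring of four atoms, shows a C1-C7 bond order of 0.39 at the transition state and a C1-C8 bond order of 1.29. The two remaining ring bonds show a C8-C2 bond order of 1.24 and a C7-C2 bond order of 1.41. In terms of progress, C1-C7 stands at 59% of its change in bond order. On the place of the saddle point along the path, the blind forecast that the transition state would be central holds: the saddle point is central.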